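`[H]/N=[C:7](\[NH2:2])[CH:4](C)[CH:8]=C`

A: Start with the ring of reacting atoms at the saddle point. It has four members: N2, C7, C4 and C8. The reactant is `[H]/N=[C:7](\[NH2:2])[CH:4](C)[CH:8]=C`, where C7 carries the amino nitrogen N2 and is joined to C4, and C4 carries a methyl group and the vinyl carbon C8.

B: Which bonds change inside that ring?

A: The amino group leaves C7 and ends on the vinyl carbon. N2-C8 forms. C4-C8 breaks, and C7-N2 breaks. C4-C7 rises to a double bond.

B: Then the molecule comes apart into two fragments?

A: Yes: `C[CH:4]=[C:7]=N`, which keeps C4 and C7, and `C=[CH:8][NH2:2]`, which keeps C8 and N2.

B: Before any energy, say where the geometries come from and how you count.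

A: For the convention, what follows is electronic energy at B3LYP-D3(BJ)/def2-SVP in the gas phase wherever nothing else is named, with each barrier counted from the minimum at the reactant end of the path. The saddle point and the minima on both sides were optimised there. Every other level named below is a single point on those structures.

B: How high is the barrier of this exchange, and what does the step cost from end to end?

A: For the climb the calculation finds a barrier in electronic energy above the minimum at the reactant end of the path at B3LYP-D3(BJ)/def2-SVP in the gas phase that comes to 94.1 kcal/mol. Between the two ends stands a reaction energy of 31.1 kcal/mol in electronic energy between the minima at the two ends of the path at B3LYP-D3(BJ)/def2-SVP in the gas phase.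

B: Which single point comes next?

A: That single point has a barrier in electronic energy above the minimum at the reactant end of the path at B3LYP/def2-SVP//B3LYP-D3(BJ)/def2-SVP in the gas phase that comes to 94.3 kcal/mol. As a difference, at B3LYP-D3(BJ)/def2-SVP, in electronic energy, the D3(BJ) dispersion term moves the barrier, counted from the minimum at the reactant end of the path, by 0.3 kcal/mol, which counts as about the same.

B: And the reaction energy there?

A: It comes out as a reaction energy of 29.2 kcal/mol in electronic energy between the minima at the two ends of the path at B3LYP/def2-SVP//B3LYP-D3(BJ)/def2-SVP in the gas phase.

B: Now the two levels with the other basis set, one at a time.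

A: The next one yields a barrier in electronic energy above the minimum at the reactant end of the path at M06-2X/def2-TZVP//B3LYP-D3(BJ)/def2-SVP in the gas phase that comes to 95.3 kcal/mol, and beside it a reaction energy of 31.8 kcal/mol in electronic energy between the minima at the two ends of the path at M06-2X/def2-TZVP//B3LYP-D3(BJ)/def2-SVP in the gas phase. Against the level of the geometry, going from B3LYP-D3(BJ)/def2-SVP to M06-2X/def2-TZVP//B3LYP-D3(BJ)/def2-SVP, in electronic energy in the gas phase, raises the barrier, counted from the minimum at the reactant end of the path, by 1.2 kcal/mol.

B: What does the remaining level say?

A: Its single points give a barrier in electronic energy above the minimum at the reactant end of the path at ωB97M-V/def2-TZVP//B3LYP-D3(BJ)/def2-SVP in the gas phase that comes to 95.8 kcal/mol, with a reaction energy of 33.2 kcal/mol in electronic energy between the minima at the two ends of the path at ωB97M-V/def2-TZVP//B3LYP-D3(BJ)/def2-SVP in the gas phase.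

B: And its shift?

A: Here going from B3LYP-D3(BJ)/def2-SVP to ωB97M-V/def2-TZVP//B3LYP-D3(BJ)/def2-SVP, in electronic energy in the gas phase, raises the barrier, counted from the minimum at the reactant end of the path, by 1.7 kcal/mol.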